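In the ring `O=c1[cH:1][cH:9][cH:4][cH:3]o1`, the reacting atom C3 is bonded to the ring oxygen and the reacting atom C1 to the carbonyl carbon, with C4 and C9 lying between them. In the partner, drawn for the cyclopropyl member as `O=[N+]([O-])/[CH:5]=[CH:7]/C1CC1`, C5 bears the nitro group and C7 bears the group that varies. All five members share one reaction, written here for the cyclopropyl member: `O=c1o[cH:3][cH:4][cH:9][cH:1]1.O=[N+]([O-])/[CH:5]=[CH:7]/C1CC1>>O=C1O[C@@H:3]2[CH:4]=[CH:9][C@H:1]1[C@@H:5]([N+](=O)[O-])[C@@H:7]2C1CC1`. Two bonds form, C1-C5 and C3-C7. The ring oxygen and the carbonyl carbon stay in place as a bridge between C3 and C1. C9-C4 rises to a double bond, and C1-C9, C3-C4 and C5-C7 drop to single bonds.

The varied group thus sits directly on a reacting atom, one bond away from the carbon that carries the nitro group. The members fall into three kinds by the way that group is attached. In the cyclopropyl, ethyl and isopropyl members, C7 bears a carbon that carries hydrogen, as part of a small ring, a chain or a branch. In the trifluoromethyl member, `O=[N+]([O-])/[CH:5]=[CH:7]/C(F)(F)F`, C7 bears a carbon that carries three fluorines. In the methoxy member, `CO/[CH:7]=[CH:5]/[N+](=O)[O-]`, C7 is bonded to oxygen.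

From these structures one would expect the group to act in two ways, through its electronic support or opposition at C7 and through its size. The forecaster reasoned that the trifluoromethyl group would pull electron density from C7 and lower the acceptor orbital of the partner. The forecaster judged that its size would cost something but that the electronic gain would outweigh this, giving the lowest barrier. The ethyl group should come next as a weak donor of moderate size. The cyclopropyl group should stand above ethyl because it was thought to donate into the alkene more strongly. The forecaster reasoned that the branching of the isopropyl group would place it higher still. The forecaster expected that the lone pair of the methoxy group would conjugate with the nitroalkene and deactivate C7, giving the highest barrier of the five.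

Energies can now enter. Barriers are counted from the separated molecules; unless something else is named they are given in electronic energy, in the gas phase, at ωB97M-V/def2-TZVP//B3LYP-D3(BJ)/def2-SVP. As to the sequence of the five barriers, the blind forecast that the barriers would rise in the order the trifluoromethyl member, the ethyl member, the cyclopropyl member, the isopropyl member and the methoxy member holds as far as the calculation tells them apart: in rising order of the barrier in electronic energy above the separated molecules at ωB97M-V/def2-TZVP//B3LYP-D3(BJ)/def2-SVP in the gas phase: the trifluoromethyl member, 16.2 kcal/mol; the ethyl member, 18.6 kcal/mol, and the cyclopropyl member, 19.1 kcal/mol, and the isopropyl member, 19.4 kcal/mol, about the same; the methoxy member, 23.4 kcal/mol. From member to member the calculation finds a range of 7.2 kcal/mol between the lowest and the highest value of the barrier in electronic energy above the separated molecules at ωB97M-V/def2-TZVP//B3LYP-D3(BJ)/def2-SVP in the gas phase in the series.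

What of the energy of the whole step, from the two molecules to the bridged product? In rising order of the reaction energy in electronic energy between the separate, relaxed molecules of the two sides at ωB97M-V/def2-TZVP//B3LYP-D3(BJ)/def2-SVP in the gas phase: the trifluoromethyl member, -34.2 kcal/mol; the ethyl member, -30.2 kcal/mol, and the isopropyl member, -29.8 kcal/mol, and the cyclopropyl member, -29.5 kcal/mol, about the same; the methoxy member, -24.9 kcal/mol. Does the reaction energy go along with the barrier here? Among the five members, in every pair that differs in both, the lower barrier in electronic energy above the separated molecules at ωB97M-V/def2-TZVP//B3LYP-D3(BJ)/def2-SVP in the gas phase goes with the lower reaction energy between the separate, relaxed molecules of the two sides. By bond order is meant the Wiberg bond order in the IAO basis, by charge the IAO charge, at B3LYP-D3(BJ)/def2-SVP. Start with C7, the atom that carries the varied group. In rising order of the charge on C7 at the transition state: the trifluoromethyl member, -0.21 e; the cyclopropyl member, -0.12 e, and the ethyl member, -0.12 e, and the isopropyl member, -0.12 e, about the same; the methoxy member, 0.07 e. Does the charge on C7 go along with the barrier here? Among the five members, in every pair that differs in both, the lower barrier in electronic energy above the separated molecules at ωB97M-V/def2-TZVP//B3LYP-D3(BJ)/def2-SVP in the gas phase goes with the more negative charge on C7 at the transition state. Its neighbour C5 carries the nitro group in every member. In rising order of the charge on C5 at the transition state: the methoxy member, -0.14 e; the cyclopropyl member, -0.10 e, and the ethyl member, -0.10 e, and the isopropyl member, -0.10 e, and the trifluoromethyl member, -0.09 e, about the same. On the ring side, C3 carries 0.10 e on C3 at the transition state of the trifluoromethyl member, beside 0.08 e on C3 at the transition state of the ethyl member and 0.06 e on C3 at the transition state of the methoxy member.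

How far have the forming bonds come at the saddle point? For the methoxy member, on average the two forming bonds stand at 46% of their change in bond order, and the transition state of the methoxy member is central. For the trifluoromethyl member, on average the two forming bonds stand at 39% of their change in bond order at the transition state of the trifluoromethyl member, and the transition state of the trifluoromethyl member is early. A last measure describes how evenly the two bonds change, and here the calculation has a synchronicity of 0.85 at the transition state of the ethyl member, beside a synchronicity of 0.90 at the transition state of the methoxy member and a synchronicity of 0.91 at the transition state of the trifluoromethyl member.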